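In `Clc1ccccc1-c1ccc[c:6]([N:2]=[N+:3]=[N-:1])[n:8]1` the pyridine nitrogen N8 stands between two substituted ring carbons. One of them is C6, which carries the azide group through N2. The other carries a chlorophenyl group, whose chlorine stands on the carbon adjacent to the one that links the two rings. N8 itself bears no substituent. The three remaining carbons of the pyridine ring each carry a hydrogen. The azide group is an unbranched chain of three nitrogen atoms, N2, N3 and N1, drawn with a positive formal charge on the central N3 and a negative formal charge on the terminal N1. C6 is the atom that links this chain to N8.

The reaction is an intramolecular ring closure: N8-N1 forms, joining the end of the chain to the ring nitrogen, and C6-N2 gains double-bond character. No atom enters or leaves, so `Clc1ccccc1-c1ccc[c:6]2[n:2][n:3][n:1][n:8]12` is an isomer of the azide. The product is bicyclic. Its new five-membered ring holds four nitrogen atoms and one carbon atom, and it shares one edge with the six-membered ring. That shared edge is the bond between C6 and N8. N8 has three ring bonds in the product, to C6, to N1 and to the carbon bearing the chlorophenyl group. N2, N3 and N1 all lie in the new ring, and the product is drawn with no formal charges. The chlorophenyl group stays on its carbon, which is bonded to N8 in both structures, and its chlorine keeps its position. C6 carries no substituent outside the rings in the product.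

For this reaction's class there is a card, counted over 40 reactions that we computed ourselves; as drawn, each is an azide-tetrazole ring closure, and each has a path that joins its two ends; all of them start from a 2-azidopyridine with a group at position 6. The level is ωB97M-V/def2-TZVP//B3LYP-D3(BJ)/def2-SVP in the gas phase, the energies are electronic, and a barrier counts from the minimum at the reactant end of the path. From 19.6 kcal/mol to 22.3 kcal/mol run the middle eight tenths of the card's barriers; the median of all is 20.2 kcal/mol. Tried on its own members, each left out in turn, the median of the others misses the calculated barrier by 0.9 kcal/mol on the mean; 88% of these estimates lie within two kcal/mol. The card's estimate for this reaction, made without it, comes to 20.2 kcal/mol. Computed for this reaction itself, the barrier is 19.9 kcal/mol. That lies inside the span of the card's middle eight tenths. The estimate is 0.3 kcal/mol too high; this miss is smaller than the card's mean error, 0.9 kcal/mol. At the saddle point, for N8-N1 eight of ten of the card's reactions have 1.89 Å to 1.98 Å, the card estimates 1.96 Å, and the calculation gives 1.97 Å. By how far its bonds have changed, this is an early transition state.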